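`C[C:8]#[N+:9][O-:4].O=C/[CH:6]=[CH:5]/C(F)(F)F`

Two bonds have to be made here: C8-C5 forms and O4-C6 forms. Nothing breaks outright. I read the rest off the drawing. The reaction is `C[C:8]#[N+:9][O-:4].O=C/[CH:6]=[CH:5]/C(F)(F)F>>C[C:8]1=[N:9][O:4][C@H:6](C=O)[C@H:5]1C(F)(F)F`.

One partner is `C[C:8]#[N+:9][O-:4]`. It carries a methyl group on C8, then N9, then O4 with the formal negative charge. The other partner is `O=C/[CH:6]=[CH:5]/C(F)(F)F`. C6 bears the aldehyde group. C5 bears the trifluoromethyl group.

I join the ends. C8 goes to C5. O4 goes to C6. That gives `C[C:8]1=[N:9][O:4][C@H:6](C=O)[C@H:5]1C(F)(F)F`, a ring closed through both partners. Inside the first partner, C8-N9 drops to a double bond. In the alkene, C5-C6 drops to a single bond. The aldehyde group ends up next to the ring oxygen, the trifluoromethyl group next to C8.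

At the saddle point the reacting atoms form a ring of five atoms, and the aldehyde's carbonyl group is s-cis to the reacting C5-C6 double bond. I commit to that picture and go on.

Now the energies. The saddle point and the minima on both sides were optimised at B3LYP-D3(BJ)/def2-SVP in the gas phase. Every other level is a single point on those structures. The convention, once: energies are given in electronic energy at B3LYP-D3(BJ)/def2-SVP in the gas phase, unless something else is named, and a barrier is counted from the separated molecules.

What is open? How high is the barrier at the level of the geometries? What does each of the three other levels do to it? And what do the same levels say about the reaction energy?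

I begin with the shifts. I keep the functional and change the basis set: in electronic energy in the gas phase, the change from B3LYP-D3(BJ)/def2-SVP to B3LYP-D3(BJ)/def2-TZVP//B3LYP-D3(BJ)/def2-SVP raises the barrier, counted from the separated molecules, by 4.7 kcal/mol. Next comes the other functional with its first basis set: in electronic energy in the gas phase, the change from B3LYP-D3(BJ)/def2-SVP to M06-2X/6-311+G(d,p)//B3LYP-D3(BJ)/def2-SVP raises the barrier, counted from the separated molecules, by 6.0 kcal/mol. Then its second basis set: in electronic energy in the gas phase, the change from B3LYP-D3(BJ)/def2-SVP to M06-2X/def2-TZVP//B3LYP-D3(BJ)/def2-SVP raises the barrier, counted from the separated molecules, by 8.5 kcal/mol.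

Now the barriers themselves, in the same order of levels: keeping the structures of the saddle point and of the minima on both sides as B3LYP-D3(BJ)/def2-SVP gave them, the barrier in electronic energy above the separated molecules in the gas phase is 3.0 kcal/mol at B3LYP-D3(BJ)/def2-SVP, 7.6 kcal/mol at B3LYP-D3(BJ)/def2-TZVP, 8.9 kcal/mol at M06-2X/6-311+G(d,p) and 11.4 kcal/mol at M06-2X/def2-TZVP.

The reaction energies get their own turn. With the geometries' own level the calculation finds a reaction energy in electronic energy between the separate, relaxed molecules of the two sides at B3LYP-D3(BJ)/def2-SVP in the gas phase that comes to -42.0 kcal/mol. The second level in my order has a reaction energy in electronic energy between the separate, relaxed molecules of the two sides at B3LYP-D3(BJ)/def2-TZVP//B3LYP-D3(BJ)/def2-SVP in the gas phase that comes to -36.2 kcal/mol. For the third I note a reaction energy in electronic energy between the separate, relaxed molecules of the two sides at M06-2X/6-311+G(d,p)//B3LYP-D3(BJ)/def2-SVP in the gas phase that comes to -46.9 kcal/mol. The fourth closes the set with a reaction energy in electronic energy between the separate, relaxed molecules of the two sides at M06-2X/def2-TZVP//B3LYP-D3(BJ)/def2-SVP in the gas phase that comes to -44.1 kcal/mol.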